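In `C/[C:7](c1ccc(Cl)cc1)=[S+:9]\[O-:3].C[C:1]#[C:8]Br>>C[C@@:7]1(c2ccc(Cl)cc2)[S:9][O:3][C:1](C)=[C:8]1Br`, C7 carries a methyl group and a 4-chlorophenyl ring and is double-bonded to S9, and S9 carries O3; in the partner `C[C:1]#[C:8]Br`, C1 carries a methyl group and C8 carries bromine. Two bonds form, C7-C8 and O3-C1, while C7-S9 drops to a single bond and C1-C8 drops from a triple to a double bond. The atoms C7, S9, O3, C1 and C8 make up the five-membered ring of the drawn product, in which C7 bears four single bonds. The second reaction differs in one group: the ring on C7 is pentafluorophenyl, as in `C/[C:7](=[S+:9]\[O-:3])c1c(F)c(F)c(F)c(F)c1F`, and the alkyne stays the same. The changed group sits directly on C7, an atom at which a new bond forms, and two of its fluorines stand ortho to the ring carbon joined to C7.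

From these structures the forecaster reasoned that C7 would be the nucleophilic end of the dipole and that C8 would be the electrophilic end of the alkyne. The reaction should then depend chiefly on how electron-rich C7 would be and how easily it could approach the alkyne. The forecaster expected the pentafluorophenyl ring to pull density away from C7 and to weaken the interaction in the forming C7-C8 bond. The forecaster also expected the two ortho fluorines to get in the way of the alkyne at C7. It concluded that the 4-chlorophenyl member would have the lower barrier. It guessed a figure for the gap as well.

The level is ωB97M-V/def2-TZVP//B3LYP-D3(BJ)/def2-SVP in the gas phase and the energies are given in electronic energy, unless something else is named; a barrier is counted from the separated molecules. The blind forecast that the 4-chlorophenyl member would have the lower barrier holds: the barrier in electronic energy above the separated molecules at ωB97M-V/def2-TZVP//B3LYP-D3(BJ)/def2-SVP in the gas phase for the 4-chlorophenyl member, 19.9 kcal/mol, is lower than that for the pentafluorophenyl member, 21.8 kcal/mol. As for the size of the gap, the blind forecast of 2.0 kcal/mol for the gap by which the 4-chlorophenyl member would lie below the other, both barriers taken in electronic energy above the separated molecules at ωB97M-V/def2-TZVP//B3LYP-D3(BJ)/def2-SVP in the gas phase, came out 0.1 kcal/mol too large, which counts as a hit. Set member against member, the barrier in electronic energy above the separated molecules at ωB97M-V/def2-TZVP//B3LYP-D3(BJ)/def2-SVP in the gas phase of the 4-chlorophenyl member lies 1.9 kcal/mol below that of the pentafluorophenyl member.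

The transition state comes next. The bond orders are of Wiberg's kind, in the IAO basis, at B3LYP-D3(BJ)/def2-SVP. The questions there, where the reacting atoms form a ring of five atoms, concern C7-C8, the forming bond at the atom that carries the changed ring, and then O3-C1, the forming bond between the oxygen and the alkyne. The two members are about the same in the C7-C8 distance, the O3-C1 distance, the mean share of their change in bond order that the two forming bonds have made and the synchronicity, all at the transition state. Along the reaction path, the transition state is early in both members. The step ends in `CC1=C(Br)[C@](C)(c2ccc(Cl)cc2)SO1` for the 4-chlorophenyl member and in `CC1=C(Br)[C@](C)(c2c(F)c(F)c(F)c(F)c2F)SO1` for the pentafluorophenyl member. For these two outcomes, the reaction energy in electronic energy between the separate, relaxed molecules of the two sides at ωB97M-V/def2-TZVP//B3LYP-D3(BJ)/def2-SVP in the gas phase for the pentafluorophenyl member, -53.6 kcal/mol, and that for the 4-chlorophenyl member, -54.3 kcal/mol, are about the same. Finally, the barrier in electronic energy above the separated molecules at B3LYP-D3(BJ)/def2-SVP in the gas phase for the pentafluorophenyl member, 11.8 kcal/mol, is higher than that for the 4-chlorophenyl member, 10.5 kcal/mol.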